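Good morning, everyone. We begin at the reactant end of the path, with the whole step drawn out for you: `C[CH:7](N)[NH:1][CH:6](C)[CH:5](O)O>>C/[C:7](N)=[NH+:1]\[CH-:6]C.O[CH2:5]O`. Read the left side atom by atom. C7 carries a methyl group, an amino group, H7 and N1. N1 carries one hydrogen and links C7 to C6. C6 carries a methyl group, one hydrogen and C5. C5 carries two hydroxyl groups and one hydrogen.

Now read the right side. You find two species. One holds C7, N1 and C6, with a positive formal charge on N1 and a negative formal charge on C6. The other holds C5 with its two hydroxyl groups, and the former H7 is now bonded to C5, which therefore has two hydrogens. What has to happen, then? C5-C6 breaks, C7-H7 breaks, and C5-H7 forms. That makes two bonds that break and one that forms, with H7 passing from C7 to C5.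

So what is open? How high is the climb, where along the path does the saddle point lie, and how do the changing bonds stand to one another? Unless something else is named, an energy here is an electronic energy at B3LYP-D3(BJ)/def2-SVP in the gas phase, and a barrier is counted from the minimum at the reactant end of the path. By bond order is meant the Wiberg bond order in the IAO basis, by charge the IAO charge.

Take C5 and H7 as the calculation has them: 4% into the stretch of the path in which the bonds change, the electronic energy at B3LYP-D3(BJ)/def2-SVP in the gas phase stands at 44.7 kcal/mol above the minimum at the reactant end of the path; C5-H7 is 2.15 Å long (bond order 0.01), C5-C6 is 1.89 Å long (0.81), C7-H7 is 1.09 Å long (0.90).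

Where does the transition state lie? The transition state lies at 75% of the stretch of the path in which the bonds change. Look again at C5 and H7 there: 75% into the stretch of the path in which the bonds change, the electronic energy at B3LYP-D3(BJ)/def2-SVP in the gas phase stands at 89.2 kcal/mol above the minimum at the reactant end of the path; C5-H7 is 1.42 Å long (bond order 0.45), C5-C6 is 2.54 Å long (0.28), C7-H7 is 1.36 Å long (0.49).

And how high is the climb? The calculation gives a barrier of 89.2 kcal/mol in electronic energy above the minimum at the reactant end of the path at B3LYP-D3(BJ)/def2-SVP in the gas phase. Beside it stands a barrier of 94.5 kcal/mol in electronic energy above the minimum at the reactant end of the path at ωB97M-V/def2-TZVP//B3LYP-D3(BJ)/def2-SVP in the gas phase.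

Is this saddle point early, central or late? Judged by how far the bond changes have come, the transition state is central.

Do the bonds change in one stage or in several? Along the path the bonds change in one stage.

Where does each bond pass the midpoint of its change? C5-C6 reaches half of its change at 63% of the stretch of the path in which the bonds change. C5-H7 reaches half of its change at 75% of that stretch. C7-H7 reaches half of its change at 75% of that stretch.

Which has moved on further at the saddle point, C5-C6 or C7-H7? At the transition state, C5-C6 is further along than C7-H7.

Now go on along the path and look at C5-C6 and C7-H7 once more: 99% into the stretch of the path in which the bonds change, the electronic energy at B3LYP-D3(BJ)/def2-SVP in the gas phase stands at 73.0 kcal/mol above the minimum at the reactant end of the path; C5-H7 is 1.09 Å long (bond order 0.88), C5-C6 is 2.71 Å long (0.04), C7-H7 is 1.91 Å long (0.06).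

The point at 99% of that stretch is not the path's end: its energy stands 28.7 kcal/mol above the minimum at the product end of the path. For the whole step there is a reaction energy in electronic energy between the minima at the two ends of the path at B3LYP-D3(BJ)/def2-SVP in the gas phase that comes to 44.3 kcal/mol. B3LYP-D3(BJ)/def2-SVP puts this step's reaction energy too low: on the same geometries ωB97M-V/def2-TZVP gives +54.2 kcal/mol.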